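`CC[c:3]1o[cH:6][cH:7][cH:1]1.c1cc(C[CH:8]=[O:5])co1`

What happens to the barrier of this furan and aldehyde reaction when the ethyl group on C3 is replaced by an acetamido group?

Let us begin with what the drawing shows: `CC[c:3]1o[cH:6][cH:7][cH:1]1.c1cc(C[CH:8]=[O:5])co1>>CC[C@:3]12O[C@H:6]([CH:7]=[CH:1]1)[O:5][C@H:8]2Cc1ccoc1`. The furan of the ethyl member is `CC[c:3]1o[cH:6][cH:7][cH:1]1`. C3 carries the ethyl group, C6 carries a hydrogen, and both are ring carbons bonded to the ring oxygen. The aldehyde is `c1cc(C[CH:8]=[O:5])co1`. C8 is its carbonyl carbon, doubly bonded to O5, and it carries a methylene group leading to a second furan ring. Two bonds form, C3-C8 and C6-O5, and C8-O5 drops to a single bond. Inside the furan, C1-C7 rises to a double bond, while C3-C1 and C7-C6 each drop to a single bond. The reacting atoms form a ring of six atoms at the transition state, in an exo arrangement.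

The other member is `CC(=O)N[c:3]1o[cH:6][cH:7][cH:1]1`, with the same aldehyde. Its nitrogen is bonded directly to C3, and the acetyl group sits on that nitrogen. The one change stands on an atom that gains a bond: C3.

What would one expect from these structures alone? The forecaster reasoned that ethyl would be a mild donor to the ring. It expected the ethyl furan to bear close to the whole cost of giving up its ring character. The forecaster thought the nitrogen lone pair would be a far stronger donor despite the pull of the acetyl. It reasoned that this donation would weaken the ring's stabilization and make the furan a more willing diene toward an aldehyde carbonyl. The forecaster expected the acetamido member to have the lower barrier and guessed a size for the gap.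

The level is ωB97M-V/def2-TZVP//B3LYP-D3(BJ)/def2-SVP in the gas phase, the energies are given in electronic energy and a barrier is counted from the separated molecules, unless something else is named. The blind forecast that the acetamido member would have the lower barrier holds: the barrier in electronic energy above the separated molecules at ωB97M-V/def2-TZVP//B3LYP-D3(BJ)/def2-SVP in the gas phase for the acetamido member, 24.0 kcal/mol, is lower than that for the ethyl member, 25.3 kcal/mol. As for the size of the gap, the blind forecast of 2.5 kcal/mol for the gap by which the acetamido member would lie below the other, both barriers taken in electronic energy above the separated molecules at ωB97M-V/def2-TZVP//B3LYP-D3(BJ)/def2-SVP in the gas phase, came out 1.2 kcal/mol too large, which counts as a hit. In the calculation, the barrier in electronic energy above the separated molecules at ωB97M-V/def2-TZVP//B3LYP-D3(BJ)/def2-SVP in the gas phase of the acetamido member lies 1.3 kcal/mol below that of the ethyl member.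

Now look inside the two transition states. The group sits on C3. The bond to ask about is C3-C8, then C6-O5 at the other end of the furan. For what comes next, the bond orders are of Wiberg's kind, in the IAO basis, at B3LYP-D3(BJ)/def2-SVP. The two members are about the same in the C3-C8 distance, the C6-O5 distance, the mean share of their change in bond order that the two forming bonds have made and the synchronicity, all at the transition state. Along the path, the transition state is central in both members.

Where does the step end? The reaction energy in electronic energy between the separate, relaxed molecules of the two sides at ωB97M-V/def2-TZVP//B3LYP-D3(BJ)/def2-SVP in the gas phase for the acetamido member, -2.2 kcal/mol, is lower than that for the ethyl member, 0.4 kcal/mol.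

A final pair of barriers: the barrier in electronic energy above the separated molecules at B3LYP-D3(BJ)/def2-SVP in the gas phase for the acetamido member, 22.0 kcal/mol, is lower than that for the ethyl member, 23.5 kcal/mol.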